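We write the step on the board: `CC[C:7]#[N+:9][CH2-:3].C[C:5](C)=[CH:8]C(F)F>>CC[C:7]1=[N:9][CH2:3][C@H:8](C(F)F)[C:5]1(C)C`. C3 is a methylene end with a formal negative charge, and it is bonded to N9, which has a formal positive charge and a triple bond to C7. C7 carries an ethyl group. On the alkene, C5 holds two methyl groups, while C8 holds a hydrogen and the difluoromethyl group. The step drawn here, read from left to right, is a 1,3-dipolar cycloaddition of a nitrile ylide to an alkene. The drawing asks for two new bonds: C7-C5 forms, C3-C8 forms, C5-C8 drops to a single bond, and C7-N9 drops to a double bond. The product `CCC1=NC[C@H](C(F)F)C1(C)C` holds a five-membered ring.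

What would we say from the drawing alone? The forecaster reasoned that this dipole would add readily. It reasoned that the difluoromethyl group on C8 would lower the alkene's vacant orbital and help the dipole. The forecaster expected the two methyl groups on C5 to lift the barrier above that of an alkene without them. For the overall energy, the forecaster reasoned that the dipole started very high in energy. It reasoned that the dipole and the carbon-carbon double bond would be traded for two new carbon-carbon single bonds and a carbon-nitrogen double bond. The forecaster expected the new quaternary carbon and the neighbouring difluoromethyl group to take something back.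

Now we ask how high the saddle point sits. Unless the sentence names something else, read every energy as electronic energy at ωB97M-V/def2-TZVP on geometries from B3LYP-D3(BJ)/def2-SVP in the gas phase and every barrier as measured from the separated molecules. The calculation finds a barrier of 5.5 kcal/mol at ωB97M-V/def2-TZVP//B3LYP-D3(BJ)/def2-SVP in the gas phase, in electronic energy, above the separated molecules. The blind forecast of 9.0 kcal/mol for the barrier in electronic energy above the separated molecules at ωB97M-V/def2-TZVP//B3LYP-D3(BJ)/def2-SVP in the gas phase turned out 3.5 kcal/mol too high.

Next we keep the geometries and change the method. Keeping the structures of the saddle point and of the minima on both sides as B3LYP-D3(BJ)/def2-SVP gave them, the barrier in electronic energy above the separated molecules in the gas phase is 2.0 kcal/mol at B3LYP-D3(BJ)/def2-SVP, 5.2 kcal/mol at B3LYP-D3(BJ)/def2-TZVP, 4.0 kcal/mol at PBE0-D3(BJ)/def2-TZVP and 5.5 kcal/mol at ωB97M-V/def2-TZVP. We write the shifts on the board one under the other. With B3LYP-D3(BJ)/def2-SVP as the reference, B3LYP-D3(BJ)/def2-TZVP//B3LYP-D3(BJ)/def2-SVP gives a barrier, counted from the separated molecules, that is 3.2 kcal/mol higher, in electronic energy in the gas phase. The second shift goes right beneath it. With B3LYP-D3(BJ)/def2-SVP as the reference, PBE0-D3(BJ)/def2-TZVP//B3LYP-D3(BJ)/def2-SVP gives a barrier, counted from the separated molecules, that is 2.0 kcal/mol higher, in electronic energy in the gas phase.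

Now we turn to where the step leads. The path ends with a reaction energy of -71.6 kcal/mol at ωB97M-V/def2-TZVP//B3LYP-D3(BJ)/def2-SVP in the gas phase, in electronic energy, between the minima at the two ends of the path. The board also carries a reaction energy of -63.0 kcal/mol at B3LYP-D3(BJ)/def2-SVP in the gas phase, in electronic energy, between the minima at the two ends of the path. We add a reaction energy of -78.4 kcal/mol at ωB97M-V/def2-TZVP//B3LYP-D3(BJ)/def2-SVP in the gas phase, in electronic energy, between the separate, relaxed molecules of the two sides. For the overall step, the blind forecast of -52.0 kcal/mol for the reaction energy in electronic energy between the separate, relaxed molecules of the two sides at ωB97M-V/def2-TZVP//B3LYP-D3(BJ)/def2-SVP in the gas phase turned out 26.4 kcal/mol too high.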